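In `C=[CH:3][C:7](=O)N/[C:5](N)=[CH:4]/N>>C=[CH:3][CH:4](N)[C:5]1(N)N[C:7]1=O`, C7-C5 and C4-C3 are the two bonds to be made, C7-C3 is the one to be broken, and C5-C4 drops to a single bond. The steps of its class are taken from two public data sets and computed anew: those in which the same pattern of bonds between the same elements forms, breaks and changes in order.

What is the reactant? `C=[CH:3][C:7](=O)N/[C:5](N)=[CH:4]/N` is an open chain built around one amide nitrogen, which bears a hydrogen and links C7 to C5. C7 is the carbonyl carbon: it carries its oxygen, the amide nitrogen and C3. C3 is the inner carbon of a vinyl group, with one hydrogen and a double bond to the methylene end.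

What sits on the other side of the nitrogen? C5 bears an amino group and is doubly bonded to C4. C4 bears a second amino group and one hydrogen.

Where does the vinyl group go? It passes from C7 to C4, with C3 as its point of attachment on both sides of the arrow. C7 gets C5 as its new partner in place of C3.

Which atoms make up the ring at the saddle point? There the reacting atoms C3, C4, C5 and C7 form a ring of four atoms.

What is new in the product, `C=[CH:3][CH:4](N)[C:5]1(N)N[C:7]1=O`? It holds a three-membered ring of C5, C7 and the amide nitrogen, with C7 still a carbonyl carbon. C5 now bears its amino group and C4, and C4 bears its amino group, its hydrogen and the vinyl group.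

What stays untouched? The methylene end keeps its double bond to C3, and no bond to hydrogen changes, so reactant and product are isomers.

The geometries come from B3LYP-D3(BJ)/def2-SVP; the barriers, electronic energies in the gas phase, count from the minimum at the reactant end of the path. This step's barrier is 96.6 kcal/mol at M06-2X/def2-TZVP and 96.8 kcal/mol at ωB97M-V/def2-TZVP: it moves by +0.2 kcal/mol. The 256 steps of its class computed alike show +0.8 kcal/mol in the median for that change, eight of ten between -0.4 kcal/mol and +2.1 kcal/mol: this step lies inside that span. What to allow for on a next step of this class computed alike: 1.3 kcal/mol around the barrier at M06-2X/def2-TZVP with the class's median added, as in eight of ten or more of these steps. For this step too the sum came within the allowance: 97.4 kcal/mol, 0.6 kcal/mol from its barrier at ωB97M-V/def2-TZVP; without the median added the miss is 0.2 kcal/mol; this step is itself among the 256 steps counted.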